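Which bonds have to be made and broken in `COC(=O)[C@:3]12C[C@@H]([Se]C)[C@H:5]([CH:4]=[CH:1]1)[O:9][C:6]2=O>>COC(=O)[C:3]1=[CH:1][CH:4]=[CH:5][C@H]([Se]C)C1.O=[C:6]=[O:9]`?

Two bonds have to break, C3-C6 and C5-O9, and no bond forms between atoms that were apart on the left. As drawn, from left to right, this step is a retro-Diels-Alder loss of carbon dioxide from the bicyclic adduct of a 2-pyrone and an alkene.

The left side is a single molecule, a lactone whose bridge spans a ring of six carbon atoms. In that bridge C6 is the carbonyl carbon of the lactone and O9 is its ring oxygen, with C6 bonded to C3 and O9 bonded to C5. C3 is a quaternary carbon and carries a methyl ester group. C5 carries one hydrogen, and the ring carbon next to it carries a methylselanyl group.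

Once C3-C6 and C5-O9 are gone, C6 and O9 stand free of the ring as carbon dioxide, and in that molecule O9-C6 rises to a double bond. Inside the ring, C3-C1 rises to a double bond and C4-C5 rises to a double bond, while C1-C4 drops to a single bond. The right side holds two molecules: carbon dioxide and a six-membered carbon ring with two double bonds in a row. C3 and C5 are stereocentres on the left and are flat, doubly bonded ring carbons on the right.

In this class one molecule becomes two; a reaction energy here is the product side's energy less the reactant side's, taken between the separate, relaxed molecules of the two sides; the level is B3LYP-D3(BJ)/def2-SVP in the gas phase, for geometries and harmonic frequencies too; free energies are for ideal gases at 298.15 K, each species at 1 atm. In electronic energy the reaction energy is -12.6 kcal/mol, in free energy -27.5 kcal/mol: this step's correction comes to -14.9 kcal/mol. One molecule ends as two, so vibration has turned into free motion: the entropy term alone comes to -13.0 kcal/mol; the rest of the correction, -1.9 kcal/mol, is zero-point energy and thermal enthalpy. Over all 8,144 computed steps in which one molecule becomes two, whatever their class, none larger than 24 non-hydrogen atoms, the median of the corrections is -15.1 kcal/mol and four in five fall between -17.1 kcal/mol and -13.3 kcal/mol; where no class is known, take 15.1 kcal/mol off the electronic reaction energy and keep a margin of 2.0 kcal/mol. The margin is too narrow for some kinds of splitting, though, which take off about 18 kcal/mol. Among 384 counted steps of this class the median correction is -15.2 kcal/mol; -15.6 kcal/mol to -14.8 kcal/mol holds four in five; this step's own correction lies inside that range. For a further step of the class: take 15.2 kcal/mol off its electronic reaction energy to obtain the one in free energy; margin 0.4 kcal/mol, that range's farthest reach from its median; it is the correction's spread that the margin measures: how accurate the reaction energy is at this level is another matter. This step by the coarser rule: -27.7 kcal/mol, against -27.5 kcal/mol from the calculation, a gap of 0.2 kcal/mol, inside that rule's margin of 2.0 kcal/mol. With the class known, -12.6 kcal/mol less 15.2 kcal/mol comes to -27.8 kcal/mol, which leaves 0.3 kcal/mol to the computed -27.5 kcal/mol, inside the class's margin of 0.4 kcal/mol; of the two the rule by the count of molecules lands nearer.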